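`CC[C@H:7]1[CH2:4][C:6](C(F)(F)F)=[N:3]1>>CC/[CH:7]=[N:3]\[C:6](C(F)(F)F)=[CH2:4]`

`CO[C@@H:7]1[CH2:4][C:6](C(F)(F)F)=[N:3]1>>CO/[CH:7]=[N:3]\[C:6](C(F)(F)F)=[CH2:4]`

The pair shown is made of two reactions of a single class: from left to right as drawn, a four-electron ring opening of a 1-azetine each time.

Same in both reactions: the left-hand side is a four-membered ring of one nitrogen and three carbons, and the right-hand side is an open chain with two double bonds. Ring on the left, atom by atom: N3 is double-bonded to C6, C6 is bonded to the methylene carbon C4, C4 is bonded to C7, and C7 closes back onto N3. C6 carries a trifluoromethyl group in both members.

The changes are identical for the ethyl member and the methoxy member. C4-C7 breaks, and the ring is gone. C4-C6 rises to a double bond. N3-C7 rises to a double bond. C6-N3 drops to a single bond. The right-hand chain runs C4, C6, N3, C7.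

The one group changed is the substituent on C7: ethyl in the ethyl member, attached through carbon, and methoxy in the methoxy member, attached through oxygen. On the left it sits on ring atom C7, directly on an atom whose bonds change. On the right it sits on that same atom, now the chain carbon double-bonded to N3.

For both members the reaction energy is taken between the reactant and the product, each at its lowest located minimum, right-hand side less left-hand side; the structures of reactants and products were optimised once, at B3LYP-D3(BJ)/def2-SVP, and both levels use them; the reaction energies compared are electronic ones, for the gas phase; lower means more negative or less positive, and a lower member is named only where the two differ by more than 1.0 kcal/mol.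

At M06-2X/def2-TZVP, -4.9 kcal/mol is computed as the reaction energy of the ethyl member, -11.0 kcal/mol as that of the methoxy member; the methoxy member's reaction energy is the lower of the two, by 6.1 kcal/mol.

Taken at ωB97M-V/def2-TZVP, the reaction energy is -3.1 kcal/mol in the ethyl member's case and -8.5 kcal/mol in the methoxy member's: a difference of 5.4 kcal/mol, and the methoxy member lies lower.

The difference, the methoxy member's reaction energy less the ethyl member's, is what a formal exchange would cost or give: the methoxy member's reaction forwards together with the ethyl member's backwards.

The ethyl member's reaction energy shifts by +1.8 kcal/mol between M06-2X/def2-TZVP and ωB97M-V/def2-TZVP; the methoxy member's shifts by +2.5 kcal/mol; with its sign, the difference is -6.1 kcal/mol before and -5.4 kcal/mol after the change, 0.7 kcal/mol apart.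

In this class, where 399 pairs of 336 reactions are counted, this change of level shifts a reaction energy by 2.1 kcal/mol and the difference within a pair by 0.2 kcal/mol, median sizes; in eight pairs out of ten the difference changes by at most 0.6 kcal/mol; for the 296 pairs that can be ranked at M06-2X/def2-TZVP, the ranking at ωB97M-V/def2-TZVP is the same in 273, reversed in none and too close to call in 23; that count includes this pair.

For one more pair from the class, the difference at ωB97M-V/def2-TZVP can be put equal to the one at M06-2X/def2-TZVP, a rule that is off by 0.6 kcal/mol or less eight times out of ten; in 273 of the 296 ranked pairs the lower member stays the same; for a single reaction energy the median shift is 2.1 kcal/mol, two times the difference's 0.2 kcal/mol or more; the 0.6 kcal/mol reflects how the differences scatter, not how accurate either level is.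

In this pair the difference changes by 0.7 kcal/mol, outside the rule's 0.6 kcal/mol; at M06-2X/def2-TZVP as at ωB97M-V/def2-TZVP, the lower reaction energy belongs to the methoxy member.

How often such an estimate holds was counted on some computed cases of the class; for further cases it may hold less often.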